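`C[C:7]1=[CH:8][C@@H:2](c2cccnc2)[O:3]1`

Bonds at O3, C2, C7 and C8 have to be made and broken in `C[C:7]1=[CH:8][C@@H:2](c2cccnc2)[O:3]1>>C[C:7](/[CH:8]=[CH:2]/c1cccnc1)=[O:3]`. The step drawn here, read from left to right, is a four-electron ring opening of a 2H-oxete. The reactant `C[C:7]1=[CH:8][C@@H:2](c2cccnc2)[O:3]1` is a four-membered ring of three carbons and one oxygen, with one carbon-carbon double bond inside the ring. In this ring, O3 links C2 and C7, C7-C8 is the double bond, and C8 is joined to C2 by a single bond. The product `C[C:7](=[O:3])/[CH:8]=[CH:2]/c1cccnc1` is an open-chain enone, a methyl ketone with a pyridine ring on the far alkene carbon. O3-C2 breaks, and the ring opens. O3-C7 rises to a double bond, the carbonyl of the ketone. C8-C2 rises to a double bond, and C7-C8 drops to a single bond. C7 bears the methyl group and C8 bears one hydrogen. C2 bears one hydrogen and the pyridine ring, attached through the ring carbon that lies two bonds from the nitrogen. C2 is a stereocentre in the reactant and an alkene carbon in the product. The new alkene is drawn E, with C7 and the pyridine ring on opposite sides of C8-C2. One set of geometries, optimised at B3LYP-D3(BJ)/def2-SVP, serves both levels; reaction energies are differences between the reactant and the product, each at its lowest located minimum; electronic energies in the gas phase are used throughout. This step's reaction energy is -31.4 kcal/mol at B3LYP-D3(BJ)/def2-SVP and -32.3 kcal/mol at B3LYP-D3(BJ)/def2-TZVP: a shift of -0.9 kcal/mol. For this class (319 counted steps), shifts run from -1.8 kcal/mol to -0.1 kcal/mol in eight cases of ten, with a median of -0.9 kcal/mol; this step, one of those counted, lies inside that span. For a further step of this class, the class's rule gives its reaction energy at B3LYP-D3(BJ)/def2-TZVP as the one at B3LYP-D3(BJ)/def2-SVP less 0.9 kcal/mol; the margin is 0.9 kcal/mol (how far the span above reaches from its median); the margin is on the shift between the two levels alone, not on how accurate either level is. On this step -31.4 kcal/mol less 0.9 kcal/mol gives -32.3 kcal/mol, which is the value computed at B3LYP-D3(BJ)/def2-TZVP to the tenth.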